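I start with the reactant, `CN(C)C(=O)[C@@H:7]([CH3:1])[O:5][CH:3]=[O:4]`. C7 is the stereocentre. It carries three groups besides its hydrogen: the dimethylamide carbonyl, the methyl group C1, and the formate oxygen O5. O5 is bonded to the formyl carbon C3, and C3 is double-bonded to O4. H1 is one of the hydrogens on C1.

Now the products, `CN(C)C(=O)[CH:7]=[CH2:1]` and `[O:5]=[CH:3][OH:4]`. I compare them with the reactant atom by atom. The former H1 sits on O4 in the acid, so H1-O4 forms. H1-C1 breaks. C7-O5 breaks, and that sets the formate free as formic acid. C1-C7 rises to a double bond, which gives the acrylamide. Inside the formate the roles of the oxygens swap: O5-C3 rises to a double bond, and C3-O4 drops to a single bond.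

I count the atoms involved: C1, H1, O4, C3, O5, C7. At the transition state the reacting atoms form a ring of six atoms, with the amide carbonyl s-cis to the forming C1-C7 double bond.

My questions are these. Where on the path does the transition state lie? How far have the hydrogen's two bonds come there? Does the path have one stage or several? How high is the barrier?

I fix the conventions and then walk. For the bonds, the bond orders are of Wiberg's kind, in the IAO basis. For the heights, energies are given in electronic energy at B3LYP-D3(BJ)/def2-SVP in the gas phase, unless something else is named, and a barrier is counted from the minimum at the reactant end of the path.

I take a point in the middle of the stretch and look at the hydrogen and at the bond from C7 to the formate oxygen: at 47% of the stretch of the path in which the bonds change the electronic energy at B3LYP-D3(BJ)/def2-SVP in the gas phase is 37.0 kcal/mol above the minimum at the reactant end of the path, with H1-O4 at 1.64 Å (bond order 0.10), H1-C1 at 1.11 Å (0.79), C7-O5 at 1.93 Å (0.60).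

Next I want the top itself. In the calculation the transition state comes at 71% of the stretch of the path in which the bonds change. As to its character, judged by how far the bond changes have come, the transition state is central. What about the hydrogen between its two partners? There H1-C1 and H1-O4 are about equally far along at the transition state. When does each of the three drawn bond changes pass its midpoint? The computed path says that C7-O5 reaches half of its change at 63% of the stretch of the path in which the bonds change, and that H1-C1 reaches half of its change at 72% of that stretch. For the new bond to oxygen, H1-O4 reaches half of its change at 72% of that stretch. On the shape of the whole profile, the path runs in one stage.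

Now the product end. I look at where H1 sits and at what remains between C7 and O5: at 95% of the stretch of the path in which the bonds change the electronic energy at B3LYP-D3(BJ)/def2-SVP in the gas phase is 30.8 kcal/mol above the minimum at the reactant end of the path, with H1-O4 at 1.00 Å (bond order 0.71), H1-C1 at 1.69 Å (0.11), C7-O5 at 2.17 Å (0.08).

The height is left. The top of this path stands for a barrier of 44.9 kcal/mol in electronic energy above the minimum at the reactant end of the path at B3LYP-D3(BJ)/def2-SVP in the gas phase. A single-point energy on the same geometries yields a barrier of 50.1 kcal/mol in electronic energy above the minimum at the reactant end of the path at ωB97M-V/def2-TZVP//B3LYP-D3(BJ)/def2-SVP in the gas phase.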